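The forecaster thought of the two-nitrogen bridge before anything else. What does that bridge belong to? The step as drawn is `CC[C@@]1(C)C[C@H:5]2[CH:2]=[N:9][C@@H:3]1[N:7]=[N:4]2>>CC[C@@]1(C)C[CH:5]=[CH:2][N:9]=[CH:3]1.[N:4]#[N:7]`.

As drawn, from left to right, this step is a retro-Diels-Alder loss of dinitrogen from the bicyclic adduct of an azine and an alkene.

What can be read from this drawing with certainty? A six-membered ring contains the quaternary carbon with its ethyl and methyl groups, a methylene carbon, C5, C2, N9 and C3, and C2 and N9 share a double bond. N4 and N7 share a double bond and span that ring, with N4 on C5 and N7 on C3. C3 therefore bears two nitrogens, N7 and N9, whereas C5 bears one, N4. On the right of the arrow, C5-N4 and N7-C3 break, and N4 and N7 leave as dinitrogen. In the ring that stays, C5-C2 rises to a double bond, C3-N9 rises to a double bond and N9-C2 drops to a single bond. That much needs no calculation.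

What is missing from the drawing? Three things have to be known: how high the barrier is, how long the two breaking bonds are at the transition state, and where on the path that transition state stands. A reader of structures has only arguments for these.

The forecaster expected the products to lie far below the reactant, with the triple bond of dinitrogen as the main gain. It concluded that the transition state should be early. The forecaster argued that the two bonds should stretch unequally. It reasoned that the lone pair of N9 should help C3 push out N7 as an imine develops between N9 and C3, but it mistook the role of that lone pair, which lies in the plane of the imine, poorly aligned with N7-C3, and does not supply the new π bond. C5 was thought to get no such help from a heteroatom as its double bond to C2 developed. The forecaster expected N7-C3 to be the longer of the two at the transition state, with both still short of broken. The forecaster reasoned that the barrier should be the price of breaking full carbon-nitrogen single bonds. It assumed that conjugation in the forming ring would return only some of that price.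

Now the energies, and what they rest on. Unless something else is named, an energy here is an electronic energy with zero-point energy at ωB97M-V/def2-TZVP on geometries from B3LYP-D3(BJ)/def2-SVP in the gas phase, and a barrier is counted from the minimum at the reactant end of the path.

How do the two ends of the step compare? The whole step carries a reaction energy in electronic energy with zero-point energy between the minima at the two ends of the path at ωB97M-V/def2-TZVP//B3LYP-D3(BJ)/def2-SVP in the gas phase that comes to -40.8 kcal/mol.

And how high is the climb between them? The calculation gives a barrier in electronic energy with zero-point energy above the minimum at the reactant end of the path at ωB97M-V/def2-TZVP//B3LYP-D3(BJ)/def2-SVP in the gas phase that comes to 8.0 kcal/mol. The blind forecast of 28.0 kcal/mol for the barrier in electronic energy with zero-point energy above the minimum at the reactant end of the path at ωB97M-V/def2-TZVP//B3LYP-D3(BJ)/def2-SVP in the gas phase lies 20.0 kcal/mol over the calculated value.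

What of the two breaking bonds, taken one at a time? The optimised structures have C5-N4 at 1.52 Å at the reactant end of the path and C5-N4 at 1.85 Å at the transition state. The forecast of 2.00 Å for C5-N4 is 0.15 Å longer than the calculated value and counts as a hit.

The other bond has to be asked the same question. Its answer is N7-C3 at 1.51 Å at the reactant end of the path and N7-C3 at 1.78 Å at the transition state. The forecast of 2.15 Å for N7-C3 is 0.37 Å longer than the calculated value. C5-N4 at the transition state, 1.85 Å, is longer than N7-C3, 1.78 Å. The forecast that N7-C3 would be the longer of the two does not hold.

Can a length say how much of a bond remains? For that a second measure is needed. The charges are IAO charges and the bond orders are of Wiberg's kind, in the IAO basis, at B3LYP-D3(BJ)/def2-SVP. The bond order of C5-N4 at the transition state, 0.56, and that of N7-C3, 0.60, are about the same.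

What about the bonds on the other side of the ledger? The remaining bonds of the step show a bond order of 1.25 for C5-C2 at the transition state, a bond order of 2.33 for N4-N7 and a bond order of 1.26 for C3-N9. Beside them stands a bond order of 1.58 for N9-C2.

Does charge collect on the two nitrogens? One of them has N4 with a charge of -0.10 e at the reactant end of the path and N4 with a charge of -0.06 e at the transition state. Its neighbour in the bridge has N7 with a charge of -0.11 e at the reactant end of the path and N7 with a charge of -0.07 e at the transition state.

Does anything interrupt the path on its way down to the products? The path runs in one stage.

Where on that path, then, does the transition state stand? C5-N4 stands at 39% of its change in bond order at the transition state, and N7-C3 stands at 35% of its change in bond order. At the transition state, C5-N4 and N7-C3 are about equally far along. On average the two breaking bonds stand at 37% of their change in bond order at the transition state. The blind forecast that the transition state would be early holds: the transition state is early.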